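A: Shown to the forecaster: the structures, the bonds that change, the level and the medium. Hidden from it: every number of the calculation. The drawing is `C[O:4][CH2:9][C@:5](C)(N)[CH2:6]O>>C[O:4][C@:5](C)(N)[CH2:9][CH2:6]O`.

B: What can anyone read off that drawing?

A: In the reactant, C5 carries a methyl group, the amino group and C6, and C6 bears the hydroxyl group. C9 is a methylene carbon bonded to C5 and to O4, and O4 carries the methyl group of the ether. In the product, O4 stands on C5 and C6 stands on C9. Neither side of the drawing holds a ring, and no atom leaves the molecule.

B: Which bonds are involved?

A: C5-C6 breaks and C9-O4 breaks, while C9-C6 forms and C5-O4 forms. The methyl group on C5, the amino group and the hydroxyl group stay off that list.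

B: So the oxygen and the carbon trade places. How did the forecaster picture the event?

A: The forecaster pictured one event in which O4 and C6 would bridge at once through a ring of C5, C9, O4 and C6. It reasoned that each migrating group would be bonded partly to two centres. The forecaster argued that poor overlap at the corners of the small ring should carry a large cost, and it expected the barrier to come from that cost.

B: Which forming bond did it place at the shorter distance?

A: The forecaster reasoned that O4 should bridge more readily than a saturated carbon because of its lone pairs. It thought the amino and methyl groups would help with positive character on C5. The forecaster concluded that C5-O4 should be the shorter forming distance, and that C9-C6 would stand somewhat longer.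

B: And the position of the transition state along the way?

A: The forecaster judged reactant and product to be close in energy, and it inferred that the transition state would lie near the midpoint.

B: Now the calculation. How high is the climb?

A: Energies are given in electronic energy at B3LYP-D3(BJ)/def2-SVP in the gas phase, unless something else is named, and a barrier is counted from the minimum at the reactant end of the path. For this exchange the calculation gives a barrier of 87.2 kcal/mol in electronic energy above the minimum at the reactant end of the path at B3LYP-D3(BJ)/def2-SVP in the gas phase. The blind forecast of 62.0 kcal/mol for the barrier in electronic energy above the minimum at the reactant end of the path at B3LYP-D3(BJ)/def2-SVP in the gas phase came out 25.2 kcal/mol too low.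

B: And the two ends of the path, set against each other?

A: The step comes with a -4.2 kcal/mol reaction energy in electronic energy between the minima at the two ends of the path at B3LYP-D3(BJ)/def2-SVP in the gas phase. At this level the step runs further downhill than the forecaster's guess of "close in energy" suggested.

B: Then the forming bonds, one at a time. The new carbon-carbon bond?

A: The optimised structures have C9-C6 at 1.53 Å at the product end of the path and C9-C6 at 2.06 Å at the transition state. The forecast of 2.15 Å for C9-C6 came out 0.09 Å too long, which counts as a hit.

B: And the new carbon-oxygen bond?

A: Here the path has C5-O4 at 1.44 Å at the product end of the path and C5-O4 at 2.41 Å at the transition state. The forecast of 2.05 Å for C5-O4 came out 0.36 Å too short.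

B: What of the two bonds that break?

A: The computed reactant has C5-C6 at 1.54 Å at the reactant end of the path and C9-O4 at 1.41 Å. The saddle point of the path has C5-C6 at 2.25 Å at the transition state and C9-O4 at 2.05 Å.

B: Then the look of the transition state.

A: Charges are IAO charges and bond orders are Wiberg bond orders in the IAO basis. The bond order of C9-C6 at the transition state, 0.41, is larger than that of C5-O4, 0.09. The bond order of C5-C6 at the transition state, 0.25, and that of C9-O4, 0.27, are about the same. The oxygen in the exchange shows a charge of -0.39 e on O4 at the reactant end of the path and a charge of -0.66 e on O4 at the transition state.

B: How does that translate into progress, bond by bond?

A: C9-C6 has covered 40% of the way to its product bond order, and C5-O4 has covered 9% of the way to its product bond order. On the breaking side, C5-C6 has covered 74% of the way to its product bond order, and C9-O4 has covered 74% of the way to its product bond order.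

B: And along the path as a whole?

A: Along the path the bonds change in one stage, and along the path C5-O4 lags behind C9-C6. On average the four forming and breaking bonds stand at 49% of their change in bond order at the transition state. The same structure has a synchronicity of 0.67 at the transition state. The blind forecast that the transition state would be central holds: the saddle point is central.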